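`CO[C:3](=[CH2:8])[CH-:7][N+:6](c1cccc(C#N)c1)=[CH2:4]`

A: Start with the atoms around the chain ends. C3 carries a methoxy group and a double bond to the methylene carbon C8. C7 sits between C3 and N6, with a formal negative charge on C7 and a formal positive charge on N6. N6 carries an aryl ring with a cyano group meta to the nitrogen, and a double bond to the methylene carbon C4.

B: Draw the step.

A: `CO[C:3](=[CH2:8])[CH-:7][N+:6](c1cccc(C#N)c1)=[CH2:4]>>CO[C:3]1=[CH:7][N:6](c2cccc(C#N)c2)[CH2:4][CH2:8]1`. The new bond is C4-C8. C7-C3 rises to a double bond, while N6-C4 and C3-C8 each drop to a single bond. The product holds a five-membered ring.

The step drawn here, read from left to right, is a 1,5-electrocyclisation of a C-vinyl azomethine ylide.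

B: How high is the saddle point, and how many different numbers can claim to be its barrier?

A: Here the level is ωB97M-V/def2-TZVP//B3LYP-D3(BJ)/def2-SVP in the gas phase, energies are told in electronic energy and a barrier is measured from the reactant at its lowest located minimum, save where something else is named. On that footing the calculation gives a barrier of 9.2 kcal/mol above the reactant at its lowest located minimum, in electronic energy at ωB97M-V/def2-TZVP//B3LYP-D3(BJ)/def2-SVP in the gas phase.

B: What comes with zero-point energy and with enthalpy?

A: The first of those brings a barrier of 9.4 kcal/mol above the reactant at its lowest located minimum, in electronic energy with zero-point energy at ωB97M-V/def2-TZVP//B3LYP-D3(BJ)/def2-SVP in the gas phase. The second brings a barrier of 8.7 kcal/mol above the reactant at its lowest located minimum, in enthalpy at ωB97M-V/def2-TZVP//B3LYP-D3(BJ)/def2-SVP in the gas phase.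

B: And the free energy?

A: The free energy of activation is the Gibbs energy of the saddle point minus that of the reactant, at a stated temperature and standard state. For this step the calculation places a barrier of 10.7 kcal/mol above the reactant at its lowest located minimum, in free energy (harmonic, 1 atm) at ωB97M-V/def2-TZVP//B3LYP-D3(BJ)/def2-SVP in the gas phase.

B: What do the low modes do?

A: Their treatment gives a barrier of 10.1 kcal/mol above the reactant at its lowest located minimum, in free energy (low modes after Grimme, 1 atm) at ωB97M-V/def2-TZVP//B3LYP-D3(BJ)/def2-SVP in the gas phase.

B: And the other standard state?

A: There we have a barrier of 10.7 kcal/mol above the reactant at its lowest located minimum, in free energy (harmonic, 1 M) at ωB97M-V/def2-TZVP//B3LYP-D3(BJ)/def2-SVP in the gas phase, beside a barrier of 10.1 kcal/mol above the reactant at its lowest located minimum, in free energy (low modes after Grimme, 1 M) at ωB97M-V/def2-TZVP//B3LYP-D3(BJ)/def2-SVP in the gas phase.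

B: Now hold the structures and change the method. What comes out?

A: Keeping the structures of the saddle point and of the minima on both sides as B3LYP-D3(BJ)/def2-SVP gave them, the barrier in electronic energy above the reactant at its lowest located minimum in the gas phase is 10.1 kcal/mol at B3LYP-D3(BJ)/def2-SVP, 9.5 kcal/mol at PBE0-D3(BJ)/def2-TZVP, 10.1 kcal/mol at ωB97X-D/6-311+G(d,p) and 9.2 kcal/mol at ωB97M-V/def2-TZVP.

B: How does each compare with the method that made the geometries?

A: Going from B3LYP-D3(BJ)/def2-SVP to PBE0-D3(BJ)/def2-TZVP//B3LYP-D3(BJ)/def2-SVP, in electronic energy in the gas phase, moves the barrier, counted from the reactant at its lowest located minimum, by 0.6 kcal/mol: the two values count as about the same. For a range-separated entry, going from B3LYP-D3(BJ)/def2-SVP to ωB97X-D/6-311+G(d,p)//B3LYP-D3(BJ)/def2-SVP, in electronic energy in the gas phase, moves the barrier, counted from the reactant at its lowest located minimum, by 0.0 kcal/mol: the two values count as about the same.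

B: What about a surrounding medium, acetonitrile to begin with?

A: The barrier, counted from the reactant at its lowest located minimum, falls by 1.4 kcal/mol on the way from the gas phase into a conductor-like polarizable continuum model of acetonitrile, at B3LYP-D3(BJ)/def2-SVP, in electronic energy. With the second model, the barrier, counted from the reactant at its lowest located minimum, falls by 1.7 kcal/mol on the way from the gas phase into the SMD (solvation model based on density) continuum model of acetonitrile, at B3LYP-D3(BJ)/def2-SVP, in electronic energy.

B: And toluene?

A: The barrier, counted from the reactant at its lowest located minimum, moves by 0.7 kcal/mol on the way from the gas phase into a conductor-like polarizable continuum model of toluene, at B3LYP-D3(BJ)/def2-SVP, in electronic energy: the two values count as about the same. With the second model, the barrier, counted from the reactant at its lowest located minimum, moves by 0.7 kcal/mol on the way from the gas phase into the SMD (solvation model based on density) continuum model of toluene, at B3LYP-D3(BJ)/def2-SVP, in electronic energy: the two values count as about the same.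

B: Where does the step lead?

A: The ring closure has a reaction energy that comes to -47.9 kcal/mol between the minima at the two ends of the path, in electronic energy at B3LYP-D3(BJ)/def2-SVP in the gas phase. It also has a reaction energy that comes to -51.4 kcal/mol between the minima at the two ends of the path, in electronic energy at ωB97M-V/def2-TZVP//B3LYP-D3(BJ)/def2-SVP in the gas phase.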